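We write `N[C:3](O)=[O:10].C=[C:2]=[CH:12]C>>C=[C:2]1[C:3](N)(O)[O:10][CH:12]1C` on the board and call it the first reaction. C3 is the carbonyl carbon of carbamic acid: it bears an amino group and a hydroxyl group, and O10 is its carbonyl oxygen. C2 is the central carbon of an allene, doubly bonded to a methylene end on one side and to C12 on the other. C12 is the substituted end of the allene, carrying one hydrogen and one methyl group.

Now we trace the bonds. Two bonds form, C2-C3 between the carbonyl carbon and the central allene carbon, and C12-O10 between the carbonyl oxygen and the substituted allene end. C12-C2 drops to a single bond, and C3-O10 drops to a single bond. No bond breaks in this drawing. The double bond from C2 to the methylene end stands on both sides of the arrow, and the amino and hydroxyl groups on C3 stay in place. What stands at the end and was absent at the start is a four-membered ring of C2, C3, O10 and C12. C3 now carries the amino group, the hydroxyl group, O10 and C2, four single bonds. C12 carries its methyl group and its hydrogen, and its other two bonds run to O10 and C2. C2 keeps its exocyclic methylene. At the transition state the reacting atoms form a ring of four atoms.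

Next to it we write `[H]/[N:5]=[CH:4]/[C:8]1(N)O[C:13]1(C)C.[H][H]>>C[CH:13](C)O/[C:8](N)=[CH:4]/[NH2:5]`, the second reaction. C8 and C13 are the two carbons of a three-membered ring closed by an unlabelled oxygen. C8 bears an amino group and C4, and C13 bears two methyl groups. C4 is the carbon of an imine, with one hydrogen on it and a double bond to N5, and N5 carries a hydrogen of its own. Ha and Hb are the two atoms of a hydrogen molecule.

Here the changes run right around the drawing. C13-Ha forms and N5-Hb forms, while Ha-Hb breaks and C13-C8 breaks. N5-C4 drops to a single bond, and C8-C4 rises to a double bond. Read in a circle, Ha, Hb, N5, C4, C8 and C13 close a loop of changing bonds, and at the transition state the reacting atoms form a ring of six atoms. At the end the three-membered ring is gone and an open chain stands in its place. C13 carries two methyl groups, Ha and the oxygen, and that oxygen now bridges C13 and C8. C8 keeps its amino group and has a double bond to C4. N5 has become an amino group on C4, with Hb beside its old hydrogen. The imine has given way to a carbon-carbon double bond with an amino group on each of its carbons.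

Side by side, the first reaction builds a ring and the second opens one. The first reaction keeps a carbon-carbon double bond from its allene; the second makes a new one from its imine. In both drawings a carbon bearing an amino group and an oxygen stands at the changing bonds, and in both an oxygen ends bonded to two carbons. We now circle, on each drawing, the atoms at the ends of the changing bonds: one or more of the bonds that form or break in the second reaction end at a hydrogen atom, in the first reaction none does; both start from two molecules and end as one; the two are paired because their electronic barriers lie within 5.0 kcal/mol, their heavy atoms within three, they share no molecule and are not of one class.

In the second reaction Ha ends on C13 and Hb ends on N5. The named atoms of the first reaction are three carbons and one oxygen.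

The level is ωB97M-V/def2-TZVP on geometries from B3LYP-D3(BJ)/def2-SVP in the gas phase throughout; each barrier is counted from the separated molecules. Temperature 298.15 K; zero-point and thermal terms from a frequency calculation at B3LYP-D3(BJ)/def2-SVP.

The first reaction's barrier in kcal/mol: electronic energy 62.6; with zero-point energy 63.2; enthalpy 62.5; free energy (harmonic, 1 atm) 75.1; free energy (low modes after Grimme, 1 M) 74.0. For the second reaction, in kcal/mol: 62.4 in electronic energy, 64.5 with zero-point energy, 62.3 as an enthalpy, 72.0 as a free energy (harmonic, 1 atm), 70.0 as a free energy (low modes after Grimme, 1 M).

From 1 atm to 1 M both free-energy barriers fall by 1.9 kcal/mol at 298.15 K (RT ln 24.46): in each reaction two molecules become one saddle point. Apart from the standard state, the last step moves the first reaction's barrier by about +0.7 and the second's by about -0.1 kcal/mol: the low modes' treatment after Grimme.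

In electronic energy the two barriers lie within 1.0 kcal/mol of each other; in free energy (low modes after Grimme, 1 M) the first reaction's is the higher by 4.0 kcal/mol. Step by step, the first reaction's barrier less the second's changes by -1.5 with zero-point energy, by +1.5 on the way to enthalpy, by +2.9 on the way to free energy and by +0.9 kcal/mol in the last step: together +3.8 kcal/mol, from +0.2 kcal/mol in electronic energy to +4.0 kcal/mol in free energy (low modes after Grimme, 1 M); a plus raises the first reaction's barrier against the second's. No other step moves the gap as far as the step to free energy does; in 42 of every 100 pairs of this kind (a hydrogen at the changing bonds in one reaction alone; both from two molecules to one) chosen as this one is, computed alike, in which one step leads at all, the same step leads; the step to free energy and zero-point energy pull against each other. Going from enthalpy to free energy (harmonic, 1 atm) moves the first reaction's barrier by +12.6 and the second reaction's by +9.7 kcal/mol: the first reaction's step is the higher by 2.9 kcal/mol. The first reaction's step from enthalpy to free energy (harmonic, 1 atm), +12.6 kcal/mol, by its parts: +10.7 from translation, +5.7 from rotation, -3.8 kcal/mol from vibrations. Of the second reaction's step of +9.7 kcal/mol from enthalpy to free energy (harmonic, 1 atm), translation gives +8.3, rotation +0.9, the vibrations +0.5 kcal/mol. The gap between the two steps comes from the motion of whole molecules (translation and rotation), 7.2 kcal/mol; 4.3 kcal/mol of it is taken back by the vibrations; the larger of the two differences comes from the motion of whole molecules in 82 of 100 pairs of this kind in which this step leads. In 67 of 100 pairs of this kind the zero-point step is the lower where a hydrogen is among the atoms whose bonds form or break; in this pair it is the other way round; here every pair of the kind is counted, whichever step leads, and only the two zero-point steps are compared.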